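`C/[N:5]=[N+:3](\C)[N-:7]C(=O)C(F)(F)F.CO/[CH:4]=[CH:2]/C`

Five atoms make up the ring in which the bonds change: N5, N3 and N7 from one partner, C2 and C4 from the other. The reaction as drawn is `C/[N:5]=[N+:3](\C)[N-:7]C(=O)C(F)(F)F.CO/[CH:4]=[CH:2]/C>>CO[C@H:4]1[N:7](C(=O)C(F)(F)F)[N:3](C)[N:5](C)[C@@H:2]1C`. As drawn, from left to right, this step is a 1,3-dipolar cycloaddition of an azimine to an alkene.

Take the drawing one atom at a time, starting with the three nitrogens. N3 is the middle atom of the chain, and N5 and N7 are its two outer atoms. N5 carries a methyl group and a double bond to N3. N3 carries the second methyl group and the formal plus charge. N7 carries the formal minus charge and the trifluoroacetyl group. On the alkene, C4 carries the methoxy group and C2 carries a methyl group.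

Now match the ends. Two bonds form, N5-C2 and N7-C4. N5-N3 drops to a single bond, and C2-C4 drops to a single bond. Nothing is added or lost: every atom of both partners turns up in the product. The drawn product has a ring of three nitrogens and two carbons, with no formal charge left on any of the three nitrogens. The methoxy group stays on C4, which is now bonded to N7, and the trifluoroacetyl group stays on N7. C2 and C4 are both stereocentres in the drawn product. The path in this calculation is the exo one, with the methyl group on the alkene as the reference.

What follows is electronic energy at B3LYP-D3(BJ)/def2-SVP in the gas phase wherever nothing else is named, with each barrier counted from the complex of the two partners. The bond orders are of Wiberg's kind, in the IAO basis.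

Watch N5 and C2 on one side of the ring, and N7 and C4 on the other: at 25% of the stretch of the path in which the bonds change the electronic energy at B3LYP-D3(BJ)/def2-SVP in the gas phase is 7.2 kcal/mol above the complex of the two partners, with N5-C2 at 2.26 Å (bond order 0.22), N7-C4 at 2.41 Å (0.14).

Where does the transition state lie? The transition state comes at 43% of the stretch of the path in which the bonds change.

How far have the bonds come there? Judged by how far the bond changes have come, the transition state is early.

How high does it stand? The climb comes out as a barrier in electronic energy above the complex of the two partners at B3LYP-D3(BJ)/def2-SVP in the gas phase that comes to 9.3 kcal/mol. Right beside it stands a barrier in electronic energy above the complex of the two partners at ωB97M-V/def2-TZVP//B3LYP-D3(BJ)/def2-SVP in the gas phase that comes to 13.4 kcal/mol.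

The path runs in one stage.

Back to the ring atoms N5, C2, N7 and C4: at 74% of the stretch of the path in which the bonds change the electronic energy at B3LYP-D3(BJ)/def2-SVP in the gas phase is 3.4 kcal/mol below the complex of the two partners, with N5-C2 at 1.66 Å (bond order 0.84), N7-C4 at 1.92 Å (0.60).

The point at 74% of that stretch is not the path's end: its energy stands 31.3 kcal/mol above the minimum at the product end of the path. The step as a whole has a reaction energy of -34.7 kcal/mol in electronic energy between the minima at the two ends of the path at B3LYP-D3(BJ)/def2-SVP in the gas phase.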